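The question: in the step `[H]/[N:2]=[CH:8]/[C:7](C)=[CH:9]\[NH2:4].C[CH2:3]O>>C/[C:7](=[CH:8]/[NH2:2])[CH:9]([NH2:4])[CH:3](C)O`, how high is the barrier at each level of theory, and how far does the number differ from level to level?

Two bonds have to be made, C3-C9 and N2-H3, and one has to be broken, C3-H3. Read from the structures, H3 leaves C3 of the ethanol and arrives on N2, the nitrogen doubly bonded to C8, while C3 attaches to C9, the carbon that carries the amino group N4. C8-N2 drops to a single bond, C8-C7 rises to a double bond and C7-C9 drops to a single bond. At the saddle point, six of the seven named atoms, C3, C9, C7, C8, N2 and H3, form a ring; N4-C9, a bond that also changes, lies outside it.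

That saddle point and the minima on both sides were optimised at B3LYP-D3(BJ)/def2-SVP; B3LYP/def2-SVP and M06-2X/def2-TZVP are single points on those geometries. What height does the saddle point have at the geometry's own level? What do the two single points give? And how far does each stand from the geometry's own level?

Unless something else is named, an energy here is an electronic energy at B3LYP-D3(BJ)/def2-SVP in the gas phase, and a barrier is counted from the separated molecules. For the optimised structures, the calculation arrives at a barrier in electronic energy above the separated molecules at B3LYP-D3(BJ)/def2-SVP in the gas phase that comes to 46.4 kcal/mol. The single point that leaves off the dispersion term yields a barrier in electronic energy above the separated molecules at B3LYP/def2-SVP//B3LYP-D3(BJ)/def2-SVP in the gas phase that comes to 53.3 kcal/mol. The remaining single point has a different functional and a different basis set, and there the structures carry a barrier in electronic energy above the separated molecules at M06-2X/def2-TZVP//B3LYP-D3(BJ)/def2-SVP in the gas phase that comes to 52.7 kcal/mol.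

Now the shifts from the geometry's own level, in the same order. For the dispersion term, at B3LYP-D3(BJ)/def2-SVP, in electronic energy, the D3(BJ) dispersion term lowers the barrier, counted from the separated molecules, by 6.9 kcal/mol. For the remaining single point, in electronic energy in the gas phase, the change from B3LYP-D3(BJ)/def2-SVP to M06-2X/def2-TZVP//B3LYP-D3(BJ)/def2-SVP raises the barrier, counted from the separated molecules, by 6.3 kcal/mol.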